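Which bonds have to be made and broken in `C/[N+:4]([O-:7])=[CH:3]/C1CC1.C[C:8](C(F)F)=[CH2:2]>>C[N:4]1[O:7][C@:8](C)(C(F)F)[CH2:2][C@@H:3]1C1CC1`? You make C3-C2 and O7-C8. Two double bonds give way as well: C3-N4 drops to a single bond and C2-C8 drops to a single bond. The step drawn here, read from left to right, is a 1,3-dipolar cycloaddition of a nitrone to an alkene.

Now read the partners. N4 carries a methyl group and O7, and C3 carries the cyclopropyl ring. C8 carries a methyl group and a difluoromethyl group, and C2 is the methylene end. So N4, O7, C8, C2 and C3 end up in a five-membered ring.

The saddle point, endo in shape, and the minima on both sides were optimised at B3LYP-D3(BJ)/def2-SVP, and every other level you meet here is a single point on those geometries. What does each of those levels do to the barrier of this one saddle point? And how high does that barrier stand at each of them? Unless something else is named, an energy here is an electronic energy at B3LYP-D3(BJ)/def2-SVP in the gas phase and a barrier is counted from the separated molecules.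

What does a change of basis set alone do? Set against B3LYP-D3(BJ)/def2-SVP, B3LYP-D3(BJ)/def2-TZVP//B3LYP-D3(BJ)/def2-SVP raises the barrier, counted from the separated molecules, by 7.6 kcal/mol; both barriers are in electronic energy in the gas phase. Now take another functional on that same basis set. Set against B3LYP-D3(BJ)/def2-SVP, M06-2X/def2-TZVP//B3LYP-D3(BJ)/def2-SVP raises the barrier, counted from the separated molecules, by 7.7 kcal/mol; both barriers are in electronic energy in the gas phase. Here is the next name on that basis set. Set against B3LYP-D3(BJ)/def2-SVP, PBE0-D3(BJ)/def2-TZVP//B3LYP-D3(BJ)/def2-SVP raises the barrier, counted from the separated molecules, by 5.7 kcal/mol; both barriers are in electronic energy in the gas phase. And the one after it? Set against B3LYP-D3(BJ)/def2-SVP, ωB97M-V/def2-TZVP//B3LYP-D3(BJ)/def2-SVP raises the barrier, counted from the separated molecules, by 6.4 kcal/mol; both barriers are in electronic energy in the gas phase. The final level brings its own basis set as well. Set against B3LYP-D3(BJ)/def2-SVP, ωB97X-D/6-311+G(d,p)//B3LYP-D3(BJ)/def2-SVP raises the barrier, counted from the separated molecules, by 6.8 kcal/mol; both barriers are in electronic energy in the gas phase.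

So what are the barriers themselves, in the same order of levels? With the saddle point and the minima on both sides kept as optimised at B3LYP-D3(BJ)/def2-SVP, the barrier in electronic energy above the separated molecules in the gas phase comes to 6.1 kcal/mol at B3LYP-D3(BJ)/def2-SVP, 13.7 kcal/mol at B3LYP-D3(BJ)/def2-TZVP, 13.8 kcal/mol at M06-2X/def2-TZVP, 11.8 kcal/mol at PBE0-D3(BJ)/def2-TZVP, 12.5 kcal/mol at ωB97M-V/def2-TZVP and 12.9 kcal/mol at ωB97X-D/6-311+G(d,p).

Now the reaction energies, in that order again. You start from the geometry's own level, where the step has a reaction energy of -33.5 kcal/mol at B3LYP-D3(BJ)/def2-SVP in the gas phase, in electronic energy, between the separate, relaxed molecules of the two sides. Next to it stands a reaction energy of -24.7 kcal/mol at B3LYP-D3(BJ)/def2-TZVP//B3LYP-D3(BJ)/def2-SVP in the gas phase, in electronic energy, between the separate, relaxed molecules of the two sides. Then come a reaction energy of -35.3 kcal/mol at M06-2X/def2-TZVP//B3LYP-D3(BJ)/def2-SVP in the gas phase, in electronic energy, between the separate, relaxed molecules of the two sides and a reaction energy of -33.8 kcal/mol at PBE0-D3(BJ)/def2-TZVP//B3LYP-D3(BJ)/def2-SVP in the gas phase, in electronic energy, between the separate, relaxed molecules of the two sides. The remaining two are a reaction energy of -37.5 kcal/mol at ωB97M-V/def2-TZVP//B3LYP-D3(BJ)/def2-SVP in the gas phase, in electronic energy, between the separate, relaxed molecules of the two sides and a reaction energy of -35.1 kcal/mol at ωB97X-D/6-311+G(d,p)//B3LYP-D3(BJ)/def2-SVP in the gas phase, in electronic energy, between the separate, relaxed molecules of the two sides. Endo and exo go by the alkene's methyl group here, and not by its difluoromethyl group.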